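The case is a ring contraction, `C[n:5]1[c:3](O)[c:1](N)[nH][c:2]1=O>>C/[N:5]=[C:3](\O)[C:1]1(N)N[C:2]1=O`. The reactant `C[n:5]1[c:3](O)[c:1](N)[nH][c:2]1=O` is a ring of five atoms. N5 carries a methyl group and sits between C3, which bears a hydroxyl group, and the carbonyl carbon C2. C1 bears an amino group and is joined to C3 on one side and to the ring nitrogen that carries a hydrogen on the other; that same nitrogen is also bonded to C2. In the product `C/[N:5]=[C:3](\O)[C:1]1(N)N[C:2]1=O` the hydroxyl group still sits on C3, the amino group on C1 and the methyl group on N5, but the connectivity around C2 is different.

Reading the two drawings against each other gives the list of changes. N5-C2 breaks, which opens the ring of five atoms. C2-C1 forms, which closes a ring of three atoms made of C1, C2 and the nitrogen that links them. N5-C3 rises to a double bond, and C3-C1 drops to a single bond that now ties the ring of three atoms to the side chain. The four reacting atoms N5, C3, C1 and C2 make up a ring of four atoms at the transition state.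

The drawings leave several things open. Where on the path does the transition state lie, and what are the lengths of the two bonds to C2 there? How high is the barrier? Do the bond that breaks and the bond that forms change together or one after the other?

Two conventions come in here: by bond order is meant the Wiberg bond order in the IAO basis, and what follows is electronic energy at B3LYP-D3(BJ)/def2-SVP in the gas phase wherever nothing else is named, with each barrier counted from the minimum at the reactant end of the path.

The place to look on the way up is C2, which gives up one ring neighbour and takes on another. At the top of the profile the calculation gives the following state of affairs around that carbon: at 55% of the stretch of the path in which the bonds change the electronic energy at B3LYP-D3(BJ)/def2-SVP in the gas phase is 72.7 kcal/mol above the minimum at the reactant end of the path, with C2-C1 at 1.90 Å (bond order 0.34), N5-C2 at 2.07 Å (0.31). For the step as a whole the calculation gives a 72.7 kcal/mol barrier in electronic energy above the minimum at the reactant end of the path at B3LYP-D3(BJ)/def2-SVP in the gas phase. A second treatment on the same geometries gives a 73.1 kcal/mol barrier in electronic energy above the minimum at the reactant end of the path at ωB97M-V/def2-TZVP//B3LYP-D3(BJ)/def2-SVP in the gas phase.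

The question of sequence concerns the same two bonds, and here the calculation finds that along the path N5-C2 changes before C2-C1.

What remains is the product side of the path, where the thing to look at is the ring of three atoms and the distance that now separates N5 from the carbonyl carbon. Close to the end of the stretch the calculation shows that at 97% of the stretch of the path in which the bonds change the electronic energy at B3LYP-D3(BJ)/def2-SVP in the gas phase is 55.9 kcal/mol above the minimum at the reactant end of the path, with C2-C1 at 1.56 Å (bond order 0.80), N5-C2 at 2.45 Å (0.05).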